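`c1ccc([C:2]#[N+:6][S-:4])cc1.C/[CH:3]=[CH:8]\CC#N`

Start with the bonds that have to be made: C2-C8 and S4-C3 both form, and you can find all four atoms in the reaction as drawn, `c1ccc([C:2]#[N+:6][S-:4])cc1.C/[CH:3]=[CH:8]\CC#N>>C[C@@H:3]1[S:4][N:6]=[C:2](c2ccccc2)[C@@H:8]1CC#N`.

As drawn, from left to right, this step is a 1,3-dipolar cycloaddition of a nitrile sulfide to an alkene.

Now read the left side with me, one molecule at a time. In `c1ccc([C:2]#[N+:6][S-:4])cc1` you have a chain of three atoms, C2, N6 and S4. C2 carries the phenyl ring and is joined to N6 by a triple bond. N6 bears the formal plus charge, and S4 bears the formal minus charge. In `C/[CH:3]=[CH:8]\CC#N` the atoms to watch are C3 and C8, joined by a double bond. C3 carries the methyl group, and C8 carries the methylene group that leads on to the cyano group.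

Turn to the right side, `C[C@@H:3]1[S:4][N:6]=[C:2](c2ccccc2)[C@@H:8]1CC#N`. C2 is now bonded to C8, and S4 is bonded to C3, so a ring closes. The product carries a five-membered ring. Walk round it and you see S4 between C3 and N6, and C2 between N6 and C8. The phenyl ring stays on C2, the methyl group stays on C3, and the methylene group stays on C8. C8-C3 drops to a single bond, and C2-N6 is drawn triple on the left and double on the right.

Let us fix our terms for the walk along the path. Energies are given in electronic energy at B3LYP-D3(BJ)/def2-SVP in the gas phase and a barrier is counted from the complex of the two partners, unless something else is named. Also, by bond order is meant the Wiberg bond order in the IAO basis. Along the path the bonds change in one stage.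

Keep your eye on C2-C8 and S4-C3: 4% into the stretch of the path in which the bonds change, the electronic energy at B3LYP-D3(BJ)/def2-SVP in the gas phase stands at 7.1 kcal/mol above the complex of the two partners; C2-C8 is 2.66 Å long (bond order 0.05), S4-C3 is 2.93 Å long (0.07).

Where does the transition state lie? The transition state is reached at 37% of the stretch of the path in which the bonds change.

And how far have the two forming bonds come there? At the transition state the two forming bonds stand, on average, at 30% of their change in bond order; under 40% counts as early and over 60% as late, so it is early; the per cent of the stretch measures something else, the place on the way.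

How high is it? The calculation finds a barrier of 13.3 kcal/mol at B3LYP-D3(BJ)/def2-SVP in the gas phase, in electronic energy, above the complex of the two partners. Beside it stands a barrier of 15.8 kcal/mol at ωB97M-V/def2-TZVP//B3LYP-D3(BJ)/def2-SVP in the gas phase, in electronic energy, above the complex of the two partners.

Now look at C2-C8 and S4-C3: 51% into the stretch of the path in which the bonds change, the electronic energy at B3LYP-D3(BJ)/def2-SVP in the gas phase stands at 11.0 kcal/mol above the complex of the two partners; C2-C8 is 2.06 Å long (bond order 0.51), S4-C3 is 2.56 Å long (0.46).

The point at 51% of that stretch is not the path's end: its energy stands 44.7 kcal/mol above the minimum at the product end of the path. The step as a whole comes out with a reaction energy of -33.7 kcal/mol at B3LYP-D3(BJ)/def2-SVP in the gas phase, in electronic energy, between the minima at the two ends of the path. B3LYP-D3(BJ)/def2-SVP puts this step's reaction energy too high: on the same geometries ωB97M-V/def2-TZVP gives -42.7 kcal/mol.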